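At the reactant end of the path stand two molecules, the azide `C=C[N:8]=[N+:6]=[N-:5]` and the alkene `CCO[C:2]1=[CH:4]CCC1`. The whole step as drawn is `C=C[N:8]=[N+:6]=[N-:5].CCO[C:2]1=[CH:4]CCC1>>C=C[N:8]1[N:6]=[N:5][C@:2]2(OCC)CCC[C@H:4]12`. As drawn, from left to right, this step is a 1,3-dipolar cycloaddition of an azide to an alkene.

In the azide, three nitrogen atoms form a chain. N8 carries the vinyl group and is bonded to N6, and N6 is bonded to the terminal atom N5. As drawn, N6 bears a formal positive charge and N5 a formal negative one. In the alkene, C2 carries the ethoxy group and C4 carries a hydrogen. These two carbons share the double bond, and both belong to a five-membered ring whose other three atoms are methylene carbons.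

Two bonds form, N8-C4 and N5-C2. C4-C2 drops to a single bond, and N8-N6 drops to a single bond. In the drawn product, N8, N6, N5, C2 and C4 make up a new five-membered ring, fused to the ring of the alkene. C2 is then bonded to N5, C4, the ethoxy oxygen and a methylene carbon. C4 is bonded to N8, C2, a hydrogen and a methylene carbon. The vinyl group stays on N8, and N6 and N5 carry no formal charge in the drawing.

The drawing leaves three things open: the height of the barrier, the place of the transition state on the path, and the order in which the two new bonds change.

Energies are given in electronic energy at B3LYP-D3(BJ)/def2-SVP in the gas phase and a barrier is counted from the complex of the two partners, unless something else is named, and by bond order is meant the Wiberg bond order in the IAO basis. How far apart are N8 and C4, and N5 and C2? In the calculation, at 2% of the stretch of the path in which the bonds change, the electronic energy at B3LYP-D3(BJ)/def2-SVP in the gas phase is 10.9 kcal/mol above the complex of the two partners, with N8-C4 at 2.51 Å (bond order 0.06), N5-C2 at 2.63 Å (0.05).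

Where does the transition state lie? 38% of the stretch of the path in which the bonds change lies before the transition state.

How high does it stand? The calculation finds an 18.5 kcal/mol barrier above the complex of the two partners, in electronic energy at B3LYP-D3(BJ)/def2-SVP in the gas phase. Beside it stands a 24.2 kcal/mol barrier above the complex of the two partners, in electronic energy at ωB97M-V/def2-TZVP//B3LYP-D3(BJ)/def2-SVP in the gas phase.

How much of their change have the two forming bonds made at that saddle point? The two forming bonds have made 32% of their change in bond order at the transition state, on average: by that measure (under 40% early, over 60% late) it is early; where it lies on the way, in per cent of the stretch, is another measure.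

Do N8-C4 and N5-C2 change together, or one after the other? Along the path N8-C4 and N5-C2 change together. N8-C4 reaches half of its change at 53% of the stretch of the path in which the bonds change, and N5-C2 reaches half of its change at 53% of that stretch. The path has a single stage.

Once more, N8-C4 and N5-C2 are the bonds to read: at 97% of the stretch of the path in which the bonds change, the electronic energy at B3LYP-D3(BJ)/def2-SVP in the gas phase is 17.2 kcal/mol below the complex of the two partners, with N8-C4 at 1.58 Å (bond order 0.90), N5-C2 at 1.60 Å (0.88). The path goes on beyond the point at 97% of that stretch: the energy there is still 9.4 kcal/mol above the minimum at the product end of the path. For the whole step, the calculation gives a reaction energy that comes to -26.6 kcal/mol between the minima at the two ends of the path, in electronic energy at B3LYP-D3(BJ)/def2-SVP in the gas phase.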